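Start at the reacting atoms, as drawn: `C[CH2:8][OH:1].C/[CH:4]=[N:9]/c1ccc(F)cc1>>C[CH:8]=[O:1].C[CH2:4][NH:9]c1ccc(F)cc1`. As drawn, from left to right, this step is an uncatalysed transfer of two hydrogens from an alcohol to an imine. The alcohol is ethanol, `C[CH2:8][OH:1]`. Its C8 carries a methyl group, O1, H8 and one further hydrogen, and H1 is bonded to O1. The imine is `C/[CH:4]=[N:9]/c1ccc(F)cc1`. Its C4 carries a methyl group and one hydrogen and is double-bonded to N9, and N9 carries a benzene ring with fluorine para to it. The products are acetaldehyde, `C[CH:8]=[O:1]`, and the amine `C[CH2:4][NH:9]c1ccc(F)cc1`. H8 passes from C8 to C4: H8-C8 breaks and H8-C4 forms. H1 passes from O1 to N9: O1-H1 breaks and H1-N9 forms. C8-O1 rises to a double bond, and C4-N9 drops to a single bond. In acetaldehyde, C8 ends up bonded to the methyl group, O1 and one hydrogen. In the amine, N9 bears the former H1, the ring and an ethyl group, and the C4 of that ethyl group holds H8 beside its original hydrogen. Nothing was optimised in a solvent model: the gas-phase geometries are kept, and the energy in such a model is computed on them as they are; every barrier here is an electronic energy at B3LYP-D3(BJ)/def2-SVP; as its zero a barrier has the separated molecules. The barrier of this step is 17.1 kcal/mol in the gas phase, 18.9 kcal/mol in a conductor-like polarizable continuum model of acetonitrile; that makes a shift of +1.8 kcal/mol. Taking the 167 counted steps of the class together, the shift of the barrier has +1.3 kcal/mol as its median and +0.6 kcal/mol to +1.9 kcal/mol as the span of eight in ten; this step belongs to those counted and lies within that span. For a further step that belongs to this class, the class's rule gives that step's barrier in the conductor-like model of acetonitrile as the one in the gas phase plus 1.3 kcal/mol; the margin on that is 0.7 kcal/mol, the farthest that the span runs from its median; the margin is as wide as the shift scatters in the class and says nothing of a model's accuracy; with 0.7 kcal/mol of margin on 1.3 kcal/mol, eight cases of ten share the sign of the shift, while its size runs from +0.6 kcal/mol to +1.9 kcal/mol. Worked through for this step, 17.1 kcal/mol plus 1.3 kcal/mol equals 18.4 kcal/mol, and the calculation in the conductor-like model of acetonitrile has 18.9 kcal/mol; the gap, 0.5 kcal/mol, lies inside the margin; without the 1.3 kcal/mol of the rule the gap is 1.8 kcal/mol. This step's gas-phase barrier is better taken from ωB97M-V/def2-TZVP, which on the same geometries gives 28.1 kcal/mol.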